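In `C1CO[B:2]([CH2:8][C:7]#[C:9]C2CC2)O1.FC[CH:4]=[O:5]>>FC[C@@H:4]([C:9](C1CC1)=[C:7]=[CH2:8])[O:5][B:2]1OCCO1`, which comes first along the path: the link from oxygen to boron or the link from carbon to carbon?

As drawn, from left to right, this step is a propargylboration of an aldehyde, in which the far end of the triple bond takes the carbonyl carbon over a ring of six.

Partner A is `[C:7](#[C:9]C1CC1)[CH2:8][B:2]1OCCO1`, which bears B2, C7, C8 and C9, and partner B is `[O:5]=[CH:4]CF`, which bears C4 and O5. In the drawing, B2 stands in a five-membered ring with two oxygen atoms and carries the methylene carbon C8. C8 is joined to C7, and C7 is triple-bonded to C9, which bears the cyclopropyl group. In partner B, C4 is the carbonyl carbon, doubly bonded to O5, and it carries the fluoromethyl group. Two bonds form, C9-C4 and B2-O5, and one breaks, C8-B2. C7-C8 rises to a double bond, and O5-C4 drops to a single bond. The product strings C8, C7 and C9 on two double bonds, and O5 links C4 to the boron ring.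

At the transition state the reacting atoms B2, C8, C7, C9, C4 and O5 form a ring of six. How long are the three bonds in question there? The optimised structure has C9-C4 at 2.20 Å and B2-O5 at 1.53 Å and C8-B2 at 1.74 Å at the transition state. For comparison, the reactant side has a C8-B2 distance of 1.58 Å at the reactant end of the path. The product side has a C9-C4 distance of 1.52 Å at the product end of the path and a B2-O5 distance of 1.35 Å.

The charges are IAO charges and the bond orders are of Wiberg's kind, in the IAO basis, at B3LYP-D3(BJ)/def2-SVP. How far has each bond come? B2-O5 has covered 63% of the way to its product bond order at the transition state, while C9-C4 has covered 32% of the way to its product bond order. For the breaking bond, C8-B2 has covered 30% of the way to its product bond order. The opening question now has its answer: along the path B2-O5 changes before C9-C4, and along the path C8-B2 lags behind B2-O5. Where, then, does the saddle point stand between the two ends? On average the three forming and breaking bonds stand at 42% of their change in bond order at the transition state, and the saddle point is central. Does the path pause anywhere on the way? The path has a single stage.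

Which partner gives electrons on the way to this structure? Partner B has given up 0.07 e of charge at the transition state, and partner A has taken up 0.07 e of charge at the transition state.

Energies come next. The level is ωB97M-V/def2-TZVP//B3LYP-D3(BJ)/def2-SVP in the gas phase, the energies are given in electronic energy and a barrier is counted from the separated molecules, unless something else is named. What does it cost to bend each partner into shape? The electronic distortion energy of partner B at B3LYP-D3(BJ)/def2-SVP in the gas phase, 11.9 kcal/mol, is smaller than that of partner A, 40.6 kcal/mol. Set beside these costs, the calculation has an electronic interaction energy of -54.9 kcal/mol between the two distorted partners at the transition state at B3LYP-D3(BJ)/def2-SVP in the gas phase.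

How high is the pass itself? The calculation arrives at a barrier that comes to 3.6 kcal/mol above the separated molecules, in electronic energy at ωB97M-V/def2-TZVP//B3LYP-D3(BJ)/def2-SVP in the gas phase. And where does the step end? It closes with a reaction energy that comes to -43.9 kcal/mol between the separate, relaxed molecules of the two sides, in electronic energy at ωB97M-V/def2-TZVP//B3LYP-D3(BJ)/def2-SVP in the gas phase.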